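`c1coc(C/[C:1](=[O+:3]/[O-:2])[CH2:7]c2ccco2)c1>>c1coc(C/[C:1]([O:3][OH:2])=[CH:7]/c2ccco2)c1`

`CCC/[C:1]([CH2:7]CC)=[O+:3]/[O-:2]>>CCC/[C:1](=[CH:7]/CC)[O:3][OH:2]`

The two reactions drawn here belong to one class: read from left to right, each is a 1,4-shift of a hydrogen from the syn alkyl group of a carbonyl oxide to its end oxygen.

In both reactions the reactant is a carbonyl oxide: C1 is doubly bonded to O3, O3 carries the end oxygen O2, O3 has a formal positive charge and O2 a formal negative one. C1 also carries two arms. The methylene carbon of one arm is C7, which holds the migrating hydrogen H7. The bond changes are the same in the two reactions. The H7-C7 bond breaks and the H7-O2 bond forms, which carries H7 across from carbon to oxygen. C7-C1 rises to a double bond, and C1-O3 drops to a single bond. O3 and O2 stay bonded to each other, and both formal charges are gone from the drawn products.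

The one group that is changed sits on C7, the atom from which H7 departs. In the 2-furyl member it is a furan ring, joined to C7 through the ring carbon next to the ring oxygen; in the ethyl member it is an ethyl group. In each reactant the same group also stands on the methylene carbon of the second arm on C1, and no bond of that arm forms or breaks. Each product is an alkene with a hydroperoxide group on C1, the chain running from C1 through O3 and O2 to H7, while C7 keeps its remaining hydrogen and the changed group.

One set of geometries, from the gas phase, serves both media; two barriers that lie 1.0 kcal/mol or less apart count as too close to call; both members' barriers are counted from the reactant at its lowest located minimum; the numbers compared are electronic energies at B3LYP-D3(BJ)/def2-SVP.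

In the gas phase the calculation gives 20.0 kcal/mol for the 2-furyl member and 18.4 kcal/mol for the ethyl member; between the two lies a gap of 1.6 kcal/mol, the ethyl member being the lower.

For the 2-furyl member the barrier in a conductor-like polarizable continuum model of toluene is 21.0 kcal/mol, for the ethyl member it is 20.0 kcal/mol: the two lie 1.0 kcal/mol apart, too close to call.

The barriers move by +1.0 kcal/mol for the 2-furyl member and by +1.6 kcal/mol for the ethyl member between the gas phase and the conductor-like model of toluene: the gap (the ethyl member's barrier less the 2-furyl member's) goes from -1.6 kcal/mol to -1.0 kcal/mol and so moves by 0.6 kcal/mol.

With 82 pairs of 38 reactions of this class counted, a barrier's move has a median size of 1.1 kcal/mol, a gap's move one of 0.4 kcal/mol, and eight of ten gaps move by no more than 1.0 kcal/mol; counted over the 54 pairs whose gap is called in the gas phase: the same order in the conductor-like model of toluene in 48, the other order in none, too close to call in 6; the count holds this pair too.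

For a further pair of this class, the estimate of the gap in the conductor-like model of toluene is the gap in the gas phase, to within 1.0 kcal/mol in eight cases of ten; a single barrier is another matter: its median move, 1.1 kcal/mol, is at least twice the gap's, 0.4 kcal/mol; these numbers leave aside how near the continuum model comes to the truth.

For this pair the gap's move is 0.6 kcal/mol: within the 1.0 kcal/mol of eight in ten; the order of the two is called in the gas phase and too close to call in the conductor-like model of toluene.

How often such an estimate holds was counted on some computed cases of the class; for further cases it may hold less often.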